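In `C[C:1](=O)[O:3]/[CH:2]=[CH:5]\[CH:6]=[N:8]\c1cccnc1>>C[C:1](=O)[N:8](c1cccnc1)/[CH:6]=[CH:5]\[CH:2]=[O:3]`, one bond has to be made, N8-C1, and one has to be broken, O3-C1. The step drawn here, read from left to right, is a 1,5-shift of an acyl group from oxygen to nitrogen. The molecule on the left, `C[C:1](=O)[O:3]/[CH:2]=[CH:5]\[CH:6]=[N:8]\c1cccnc1`, is an enol acetate joined to an imine: O3 links the acetyl carbon C1 to the alkene carbon C2, and C5-C2 is a double bond with O3 and C6 cis across it. From C5, a single bond leads to C6, which is double-bonded to N8. This imine nitrogen has two neighbours, C6 and a pyridine ring, bound through a ring carbon that has one ring carbon between it and the ring nitrogen. The molecule on the right, `C[C:1](=O)[N:8](/[CH:6]=[CH:5]\[CH:2]=[O:3])c1cccnc1`, is an enamide that ends in an aldehyde. N8 has three neighbours, namely C1, C6 and the pyridine ring, and is an amide nitrogen. O3 is the aldehyde oxygen, bonded to C2 alone. C2-O3 rises to a double bond, C5-C2 drops to a single bond, C6-C5 rises to a double bond, and N8-C6 drops to a single bond. N8 and C2 stand cis across the new C6-C5 double bond. The energies are electronic, in the gas phase; both levels are run on one set of geometries, from B3LYP-D3(BJ)/def2-SVP; each reaction energy is taken between the reactant and the product, each at its lowest located minimum. For this step the calculation gives a reaction energy of 4.0 kcal/mol at B3LYP/def2-SVP and of -0.9 kcal/mol at B3LYP-D3(BJ)/def2-SVP; that is a shift of -4.9 kcal/mol; so the reaction energy changes sign with the level. For this class (156 counted steps), the same change of level shifts the reaction energy by -2.9 kcal/mol in the median, by -5.6 kcal/mol to -1.0 kcal/mol in eight of ten; this step is among those counted and lies inside that span. As to a further step of the class, the estimate of the reaction energy at B3LYP-D3(BJ)/def2-SVP is the value at B3LYP/def2-SVP less 2.9 kcal/mol; the margin is 2.7 kcal/mol, that span's farthest reach from its median; such a margin covers the move from one level to the other and says nothing of the error left at the second. Applied to this step, the rule turns 4.0 kcal/mol into 1.1 kcal/mol (less 2.9 kcal/mol); the calculation at B3LYP-D3(BJ)/def2-SVP has -0.9 kcal/mol; the difference, 2.0 kcal/mol, is inside the margin.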